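In `CC[CH:6]=[N+:5]=[N-:3]` the carbon C6 carries an ethyl group and one hydrogen and is joined to N5, which in turn is joined to the terminal nitrogen N3; as drawn, N5 bears the positive and N3 the negative formal charge. In `C[C:8]1=[CH:1]C1` the double bond C1-C8 lies inside a ring of three carbon atoms, with a methyl group on C8 and a hydrogen on C1. The product `CC[C@H:6]1[N:5]=[N:3][C@@:8]2(C)C[C@@H:1]12` tells which atoms meet. C6-C1 forms and N3-C8 forms, so the ethyl-bearing carbon is joined to the unsubstituted ring carbon and the terminal nitrogen to the methyl-bearing one. C1-C8 drops to a single bond, and C6-N5 drops to a single bond. At the saddle point the reacting atoms form a ring of five atoms.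

How high is the barrier of this step, and from which starting point is it counted? A convention has to be fixed at this point: the level is ωB97M-V/def2-TZVP//B3LYP-D3(BJ)/def2-SVP in the gas phase and the energies are given in electronic energy, unless something else is named; a barrier is counted from the separated molecules. For this addition the calculation gives a barrier in electronic energy above the separated molecules at ωB97M-V/def2-TZVP//B3LYP-D3(BJ)/def2-SVP in the gas phase that comes to 9.5 kcal/mol.

Which other starting point does the path of two partners offer? The same saddle point also has a barrier in electronic energy above the complex of the two partners at ωB97M-V/def2-TZVP//B3LYP-D3(BJ)/def2-SVP in the gas phase that comes to 12.8 kcal/mol. How far apart do the two zeros lie at the level of the geometries themselves? There, counted from the complex of the two partners the barrier in electronic energy at B3LYP-D3(BJ)/def2-SVP in the gas phase is 4.5 kcal/mol higher than counted from the separated molecules. Keep basis-set superposition in mind: with a double-zeta basis, partners that sit close use each other's basis functions, so the complex and the saddle point both come out a few kcal/mol too low relative to the separated molecules.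

What do other levels give for the same structures? In the computed series, keeping the structures of the saddle point and of the minima on both sides as B3LYP-D3(BJ)/def2-SVP gave them, the barrier in electronic energy above the separated molecules in the gas phase is 6.1 kcal/mol at B3LYP-D3(BJ)/def2-SVP, 5.7 kcal/mol at PBE0-D3(BJ)/def2-SVP, 7.6 kcal/mol at PBE0-D3(BJ)/def2-TZVP, 9.5 kcal/mol at ωB97X-D/6-311+G(d,p) and 9.5 kcal/mol at ωB97M-V/def2-TZVP. The shifts against the geometry's own level can be taken one at a time. With the functional exchanged, set against B3LYP-D3(BJ)/def2-SVP, PBE0-D3(BJ)/def2-SVP//B3LYP-D3(BJ)/def2-SVP moves the barrier, counted from the separated molecules, by 0.4 kcal/mol, which counts as about the same, both in electronic energy in the gas phase. Next in the series, set against B3LYP-D3(BJ)/def2-SVP, PBE0-D3(BJ)/def2-TZVP//B3LYP-D3(BJ)/def2-SVP raises the barrier, counted from the separated molecules, by 1.5 kcal/mol, both in electronic energy in the gas phase. Finally, set against B3LYP-D3(BJ)/def2-SVP, ωB97X-D/6-311+G(d,p)//B3LYP-D3(BJ)/def2-SVP raises the barrier, counted from the separated molecules, by 3.4 kcal/mol, both in electronic energy in the gas phase.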